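`[Cl:1][C:5][Cl:2].CC(C)(c1cc(F)cc(F)c1)[C:8]#[CH:3]`

Two bonds have to be made, C5-C3 and C5-C8, and no bond has to be broken: `[Cl:1][C:5][Cl:2].CC(C)(c1cc(F)cc(F)c1)[C:8]#[CH:3]>>CC(C)(c1cc(F)cc(F)c1)[C:8]1=[CH:3][C@@:5]1([Cl:1])[Cl:2]`. The step drawn here, read from left to right, is an addition of a singlet carbene to an alkyne (a cyclopropene forms).

On the left stand two molecules. The carbene is dichlorocarbene, `[Cl:1][C:5][Cl:2]`, a neutral molecule built around a single carbon, C5. That carbon has two bonds as drawn, one to Cl1 and one to Cl2, and carries no hydrogen. The alkyne is `[CH:3]#[C:8]C(C)(C)c1cc(F)cc(F)c1`, and its triple bond lies between C3 and C8 at the end of the chain. C3 is the terminal carbon and bears one hydrogen. C8 bears no hydrogen; its remaining bond goes to the next carbon of the chain. That neighbouring carbon has four carbon partners: C8, two methyl groups and a phenyl ring. The phenyl ring carries two fluorine atoms, each meta to the point of attachment and meta to the other.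

On the right stands one molecule, `CC(C)([C:8]1=[CH:3][C:5]1([Cl:1])[Cl:2])c1cc(F)cc(F)c1`. It contains a three-membered ring. Each new bond runs from C5 to one end of the former triple bond, and C5 now has four bonds, two to chlorine and two to ring carbons. C3-C8 is drawn as a double bond in this product, against the triple bond of the alkyne. C5 is the one ring atom with no double bond.

Each reaction energy is taken between the separate, relaxed molecules of the two sides; electronic energies in the gas phase are used throughout; the geometries come from B3LYP-D3(BJ)/def2-SVP and stay the same at both levels. At B3LYP-D3(BJ)/def2-SVP this step's reaction energy is -74.3 kcal/mol; at ωB97M-V/def2-TZVP it is -68.1 kcal/mol; that is a shift of +6.2 kcal/mol. Among the 239 steps counted for this class, the shift has its median at +6.1 kcal/mol; +5.0 kcal/mol to +7.3 kcal/mol holds eight of ten; this step, one of those counted, lies inside that span. As to a further step of the class, the class's rule gives its reaction energy at ωB97M-V/def2-TZVP as the one at B3LYP-D3(BJ)/def2-SVP plus 6.1 kcal/mol; the margin is 1.2 kcal/mol, that span's farthest reach from its median; such a margin covers the move from one level to the other and says nothing of the error left at the second. Applied to this step, the rule turns -74.3 kcal/mol into -68.2 kcal/mol (plus 6.1 kcal/mol), where ωB97M-V/def2-TZVP gives -68.1 kcal/mol, a gap of 0.1 kcal/mol, inside the margin.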